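Here is the molecule, and we can read it from the ethyl ester end: `CCOC(=O)c1c(nc(N2C[CH2:5][N:6]([C:7](=[O:1])[NH:4][S:3](=O)(=O)c3ccc(s3)Cl)[CH2:2]CC2)c(c1)C#N)C`

The ester sits on a pyridine ring that also carries a nitrile and a methyl group. The methyl stands on one carbon beside the pyridine nitrogen, and the carbon on the other side of that nitrogen holds a seven-membered ring with two nitrogens in it. One of these is bonded to the pyridine. The other, N6, lies across the ring, with C2 on its three-carbon bridge and C5 on its two-carbon bridge. From N6 we step to the carbonyl carbon C7, which holds O1 and N4. N4 bears a hydrogen and the sulfonyl sulfur S3, and S3 leads on to a thiophene with a chlorine on it. The moving part is C7-N6. The motion is a turn about the carbon-nitrogen bond of a urea. The seven-membered ring turns as one unit against the carbonyl and everything beyond it. The neural network potential OrbMol v2 yielded both geometries and energies.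

The forecaster, holding only the drawing, began with the lone pair of N6 flowing into the carbonyl, the source of the partial double bond along C7-N6. The forecaster reasoned that N4, with its strongly withdrawing sulfonyl and chlorothiophene, competed poorly for that carbonyl, leaving N6 to donate more than in a plain urea and making the bond behave like a weak amide. At the saddle the forecaster pictured N6 going pyramidal with its lone pair turned away from the carbonyl, and thought the acidic proton on N4 might lean toward that lone pair and trim the barrier a little. The forecaster judged the strain in the starting shape mild, with ring methylenes on both flanks, which also left little relief to gain on twisting. The end states differed only in whether C2 or C5 faced O1, so the forecaster took the two rotamers as almost equal, with ring pucker and contacts perhaps leaving the end a shade higher. Finally the forecaster reckoned that the axis would stretch clearly at the saddle as the bond gave up its double-bond character.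

Now the calculation. The potential imitates ωB97M-V with def2-TZVPD. The path runs between two rotamers of the urea. In the first minimum C2 stands on the side of O1, and in the second minimum C5 does. Gas-phase electronic energy is meant, measured from the starting minimum. The rotation meets a barrier of 14.9 kcal/mol. The path was traced from one starting conformer. The end lies 2.6 kcal/mol below the start. The path also carries a return barrier of 17.5 kcal/mol.

In the first minimum C7-N6 is 1.36 Å, at the transition state 1.42 Å, in the second minimum 1.37 Å. The total of the bond angles around N6 is 359° in the first minimum, about 345° in the transition state and 359° in the second minimum. At the saddle point both groups on N6 lean toward O1, one on each face of the carbonyl plane. At the transition state the torsion angle O1-C7-N6-C2 comes to 64°; it is about 5° in the first minimum and about 170° in the second minimum, and the torsion angle O1-C7-N6-C5 moves from about -165° in the first minimum to -75° at the saddle and to about 5° in the second minimum. Just one of the two paths over the top was calculated. Now look at the other arm of the carbonyl, the one leading to the sulfonyl. At the transition state C7-N4 reads 1.38 Å; it is 1.40 Å in the first minimum and 1.40 Å in the second minimum. At the saddle point the departure from flat about C7-N4 comes to about 0°; it is about 5° in the first minimum and about 5° in the second minimum.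

Turning to the forecast, on the barrier the forecaster offered 13.5 kcal/mol, which is 1.4 kcal/mol too low. The forecast of 0.2 kcal/mol for the end minus the start came out 2.8 kcal/mol too high. For the axis at the transition state the guess came to 1.44 Å, 0.02 Å too long.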